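Start with the drawing, `O=c1o[cH:6][cH:8][cH:5][cH:3]1.N#Cc1cccc([CH:7]=[CH2:4])c1>>N#Cc1cccc([C@H:7]2[C@H:6]3OC(=O)[C@H:3]([CH:5]=[CH:8]3)[CH2:4]2)c1`, and read off which groups sit on the reacting atoms. The step drawn here, read from left to right, is a Diels-Alder reaction of a 2-pyrone with an alkene. Take the pyrone. What do you see? A six-membered ring of five carbons and one oxygen, with a carbonyl group on the carbon next to the ring oxygen. Which ring atoms react? C3 and C6, and you can tell them apart by their neighbours. C6 bears one hydrogen and sits directly on the ring oxygen. C3 bears one hydrogen and sits directly on the carbonyl carbon. Between them lie C5 and C8, each with one hydrogen. Now the alkene. C4 is a methylene end with two hydrogens. C7 bears one hydrogen and a benzene ring, and that ring carries a cyano group in the meta position. Which bonds change? Two bonds form: C3-C4 joins the ring carbon beside the carbonyl to the methylene end, and C6-C7 joins the ring carbon beside the oxygen to the carbon with the aryl group. C3-C5 and C8-C6 each drop to a single bond, C5-C8 rises to a double bond, and C4-C7 drops to a single bond. What is new in the product? A six-membered carbon ring, C3, C4, C7, C6, C8, C5, spanned between C3 and C6 by the oxygen and the carbonyl carbon of the pyrone. Measured from the separated molecules, the two barriers share one level, B3LYP-D3(BJ)/def2-SVP in the gas phase, which also gave geometries and harmonic frequencies; in this class two molecules meet at the saddle point. Zero-point energy is what a molecule's vibrations keep at absolute zero; a barrier takes in its change from starting point to saddle point. This step's barrier goes from 14.7 kcal/mol in electronic energy to 16.3 kcal/mol with zero-point energy: by +1.6 kcal/mol. +1.5 kcal/mol is the median correction over 180 of the class's steps, and +1.3 kcal/mol to +1.7 kcal/mol holds four in five of them; the step told here lies inside that range. Adding 1.5 kcal/mol to the electronic barrier of each of these steps gave the one with zero-point energy to within 0.2 kcal/mol in at least four cases in five: the margin to keep. Here: 16.2 kcal/mol by the sum, 16.3 kcal/mol by the calculation: 0.1 kcal/mol apart, inside the margin.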